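Boron and nitrogen sit side by side in one reactant, and an aldehyde carbon sits one methylene away from a pyridine ring in the other: `[BH3-:3][NH3+:6].c1cncc(C[CH:8]=[O:2])c1>>[BH2:3][NH2:6].c1cncc(C[CH2:8][OH:2])c1`. The step drawn here, read from left to right, is a transfer of two hydrogens from an amine borane to a carbonyl group. In `[BH3-:3][NH3+:6]` boron B3 and nitrogen N6 are joined by a single bond. B3 bears three hydrogens and a formal negative charge, and N6 bears three hydrogens and a formal positive charge. Two of these six hydrogens are named here for the atoms they start on: H3 on B3 and H6 on N6. Neither B3 nor N6 bears a carbon group. In `c1cncc(C[CH:8]=[O:2])c1` the reacting atoms are C8 and O2, joined by a double bond. C8 bears one hydrogen and the methylene group, and O2 bears nothing beyond C8. The methylene is attached to a six-membered ring, and one ring carbon separates the point of attachment from the ring nitrogen. No bond of the ring or of the methylene stands among those that change. The two named hydrogens go to different atoms. H3 passes from boron to carbon: B3-H3 breaks and H3-C8 forms. H6 passes from nitrogen to oxygen: H6-N6 breaks and H6-O2 forms. In the same step C8-O2 drops to a single bond. New in `c1cncc(C[CH2:8][OH:2])c1` is a primary alcohol: C8 now bears two hydrogens, one of them the former H3, and O2 bears the former H6. In `[BH2:3][NH2:6]` B3 and N6 each bear two hydrogens, stay joined and carry no formal charge. Counted from the complex of the two partners: electronic energies, gas phase, geometries from B3LYP-D3(BJ)/def2-SVP throughout. A complex of the two molecules lies 11.9 kcal/mol below them at M06-2X/def2-TZVP, and the saddle point 1.0 kcal/mol below them: counted from the separated molecules the barrier would be negative, so the barriers here count from the complex. Between M06-2X/def2-TZVP and ωB97M-V/def2-TZVP this step's barrier moves by +2.4 kcal/mol: from 10.9 kcal/mol to 13.3 kcal/mol. In its class, 155 steps computed alike, the same change comes to +2.3 kcal/mol in the median and to between +1.7 kcal/mol and +2.9 kcal/mol in eight of ten: this step lies inside that span. For a next step of this class computed alike: add the class's median to the barrier at M06-2X/def2-TZVP and allow for 0.6 kcal/mol: in eight of ten or more of these steps the sum lay that near the barrier at ωB97M-V/def2-TZVP. This step's own sum, 13.2 kcal/mol, misses its barrier at ωB97M-V/def2-TZVP by 0.1 kcal/mol: within the allowance; without the median added the miss is 2.4 kcal/mol; this step is one of the 155 steps counted.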